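Question: for the step drawn below, how high is the barrier at each level of theory available, and how far does each value lie from the value at the level that supplied the geometries?

In `CCC[CH2:1][OH:6].C/[N:7]=[CH:4]/c1ccco1>>CCC[CH:1]=[O:6].C[NH:7][CH2:4]c1ccco1`, the alcohol carbon C1 carries a propyl chain, the oxygen O6, the hydrogen H1 and a second hydrogen, and O6 carries H6. In the imine, C4 carries a furan ring and one hydrogen of its own, and N7 carries a methyl group. On the right-hand side, C4 has gained H1 and N7 has gained H6. The propyl chain stays on C1, the furan ring stays on C4 and the methyl group stays on N7. Two bonds form, H1-C4 and H6-N7, and two break, H1-C1 and O6-H6. C1-O6 rises to a double bond and C4-N7 drops to a single bond. The left side therefore holds an alcohol and an imine, and the right side an aldehyde and an amine.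

The step drawn here, read from left to right, is an uncatalysed transfer of two hydrogens from an alcohol to an imine.

The saddle point and the minima on both sides were optimised at B3LYP-D3(BJ)/def2-SVP, and each of the three other levels is a single point on those structures. How high is the saddle point, and what does each single point make of it? The setting, unless another is named: electronic energy, B3LYP-D3(BJ)/def2-SVP, the gas phase, with a barrier measured from the separated molecules. The optimised saddle point carries a barrier that comes to 18.1 kcal/mol in electronic energy above the separated molecules at B3LYP-D3(BJ)/def2-SVP in the gas phase. The first single point yields a barrier that comes to 26.0 kcal/mol in electronic energy above the separated molecules at M06-2X/6-31G(d)//B3LYP-D3(BJ)/def2-SVP in the gas phase. The second brings a barrier that comes to 21.9 kcal/mol in electronic energy above the separated molecules at ωB97X-D/def2-SVP//B3LYP-D3(BJ)/def2-SVP in the gas phase. Keeping that method and changing its basis set, the third gives a barrier that comes to 26.1 kcal/mol in electronic energy above the separated molecules at ωB97X-D/def2-TZVP//B3LYP-D3(BJ)/def2-SVP in the gas phase.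

How do the two sides of the equation stand to each other? The level of the geometries returns a -3.3 kcal/mol reaction energy in electronic energy between the separate, relaxed molecules of the two sides at B3LYP-D3(BJ)/def2-SVP in the gas phase. The first single point comes to a -4.4 kcal/mol reaction energy in electronic energy between the separate, relaxed molecules of the two sides at M06-2X/6-31G(d)//B3LYP-D3(BJ)/def2-SVP in the gas phase. The second arrives at a -5.5 kcal/mol reaction energy in electronic energy between the separate, relaxed molecules of the two sides at ωB97X-D/def2-SVP//B3LYP-D3(BJ)/def2-SVP in the gas phase. The third yields a -4.4 kcal/mol reaction energy in electronic energy between the separate, relaxed molecules of the two sides at ωB97X-D/def2-TZVP//B3LYP-D3(BJ)/def2-SVP in the gas phase.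

How far, then, does each barrier lie from the one at the level of the geometries? The answer runs through the levels in the same order. For the first single point, going from B3LYP-D3(BJ)/def2-SVP to M06-2X/6-31G(d)//B3LYP-D3(BJ)/def2-SVP, in electronic energy in the gas phase, raises the barrier, counted from the separated molecules, by 7.9 kcal/mol. For the second, going from B3LYP-D3(BJ)/def2-SVP to ωB97X-D/def2-SVP//B3LYP-D3(BJ)/def2-SVP, in electronic energy in the gas phase, raises the barrier, counted from the separated molecules, by 3.8 kcal/mol. For the third, going from B3LYP-D3(BJ)/def2-SVP to ωB97X-D/def2-TZVP//B3LYP-D3(BJ)/def2-SVP, in electronic energy in the gas phase, raises the barrier, counted from the separated molecules, by 8.0 kcal/mol.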